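The one bond to be broken in `C[C@@H:2]1[O:9][CH:3]=[C:8]1C(=O)C(F)(F)F>>C/[CH:2]=[C:8](\C(=O)C(F)(F)F)[CH:3]=[O:9]` is O9-C2, a bond of the four-membered ring of the reactant. The step drawn here, read from left to right, is a four-electron ring opening of a 2H-oxete.

The reactant, `C[C@@H:2]1[O:9][CH:3]=[C:8]1C(=O)C(F)(F)F`, has a four-membered ring of one oxygen and three carbons, which runs from C2 to O9, on to C3 and C8, and back to C2. C2 is the saturated ring carbon. Besides O9 and C8, it bears a methyl group and one hydrogen, and it is a stereocentre, drawn in one configuration. C3 bears one hydrogen and is joined to O9 on one side and to C8 on the other, and C3-C8 is the double bond of the ring. C8 has no hydrogen. Its substituent is a trifluoroacetyl group, a ketone carbonyl joined to a trifluoromethyl group, and this group stands outside the bonds that change.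

Across the step, O9-C2 breaks, and it is the one bond lost. The ring opens, and no new connection between atoms is made. Reactant and product are isomers. In the product, `C/[CH:2]=[C:8](/[CH:3]=[O:9])C(=O)C(F)(F)F`, O9-C3 rises to a double bond, which makes C3 an aldehyde carbon. C3-C8 drops to a single bond. C8-C2 rises to a double bond, and C2 is no longer a stereocentre. As drawn, the methyl group on C2 stands cis to the trifluoroacetyl group on C8, and C8 now carries two carbonyl groups.

Both barriers are electronic energies in the gas phase, counted from the reactant at its lowest located minimum, on geometries from B3LYP-D3(BJ)/def2-SVP. The barrier of this step: 19.3 kcal/mol at B3LYP-D3(BJ)/def2-SVP; 22.5 kcal/mol at ωB97M-V/def2-TZVP; the move, +3.2 kcal/mol. In its class, 206 steps computed alike, the same change comes to +3.3 kcal/mol in the median and to between +2.5 kcal/mol and +4.7 kcal/mol in eight of ten: this step lies inside that span. The barrier at B3LYP-D3(BJ)/def2-SVP with the class's median added came within 1.4 kcal/mol of the barrier at ωB97M-V/def2-TZVP in eight of ten or more of these steps: allow for as much on a next step of the class. This step's own sum, 22.6 kcal/mol, misses its barrier at ωB97M-V/def2-TZVP by 0.1 kcal/mol: within the allowance.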